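The bonds to be made and broken can be read from the labels of `C[C:4](=O)[NH:6]/[C:5](N)=[CH:7]/C>>[H]/[N:6]=[C:5](\N)[CH:7](C)[C:4](C)=O`.

A carbon-carbon bond forms, a carbon-nitrogen bond breaks, a carbon-nitrogen single bond becomes a double bond and a carbon-carbon double bond becomes a single bond: this step and the other members of its class, steps that start from one molecule, taken from two public data sets and computed anew, share this pattern of bonds. Of a structure only the changing bonds, and which of them have an atom in common, decide on membership; 10 non-hydrogen atoms is the largest member's size.

The reactant is a single open-chain molecule with an acetyl group on nitrogen. Its carbonyl carbon C4 carries a methyl group and the carbonyl oxygen and is bonded to N6, which also bears one hydrogen. N6 stands on C5, a carbon that carries an amino group as well and is double-bonded to C7. C7 is an alkene carbon bearing one hydrogen and a methyl group, and it lies three bonds away from C4 in the reactant. In this step C4-C7 forms and N6-C4 breaks, and the acetyl group passes from N6 to C7. N6-C5 rises to a double bond, and C5-C7 drops to a single bond. At the saddle point the reacting atoms C4, N6, C5 and C7 form a ring of four atoms. In the product C7 is a saturated carbon bearing the acetyl group, and N6 is an imine nitrogen bearing one hydrogen.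

One level throughout, B3LYP-D3(BJ)/def2-SVP, gas phase, geometries and harmonic frequencies included; in this class one molecule passes through the saddle point; each barrier is taken from the minimum at the reactant end of the path. Zero-point energy is what a molecule's vibrations keep at absolute zero; a barrier takes in its change from starting point to saddle point. With zero-point energy the barrier of this step reads 45.1 kcal/mol, in electronic energy 47.4 kcal/mol: they differ by the correction, -2.3 kcal/mol. The class is counted over 194 steps: their median correction is -2.3 kcal/mol, and four in five of them fall between -3.1 kcal/mol and -1.6 kcal/mol; the step told here lies inside that range. An estimate for a further step of the class: its electronic barrier with 2.3 kcal/mol taken off, give or take 0.8 kcal/mol; at least four counted steps in five bear that out. On this step the rule predicts 45.1 kcal/mol, the calculation finds 45.1 kcal/mol, 0.0 kcal/mol away, inside the margin.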